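Look at the reactant before anything else: `CC(C[CH2:5][OH:6])[CH:3]=[O:1]`. What sits where? C3 is the aldehyde carbon, double-bonded to O1. C5 is a methylene carbon that carries the hydroxyl oxygen O6. Between these two groups stand a methylene carbon and a carbon that bears a methyl group. The second labelling of the same molecule, `C[CH:7]([CH:3]=O)[CH2:8][CH2:5]O`, names those two as C8 and C7: C7 bears the methyl group and is bonded to C3, and C8 links C7 to C5.

From this one molecule two channels are told. Channel 1 reads `CC(C[CH2:5][OH:6])[CH:3]=[O:1]>>CC1C[CH2:5][O:1][CH:3]1[OH:6]`. Which bonds change? C3-O6 forms, C5-O1 forms, and C5-O6 breaks. In the product, `CC1C[CH2:5][O:1][CH:3]1[OH:6]`, you can count a ring of five atoms with O1 in it, and O6 is the hydroxyl oxygen on C3. Channel 2 reads `C[CH:7]([CH:3]=O)[CH2:8][CH2:5]O>>C[CH:7]=[CH2:8].O=[CH:3][CH2:5]O`. Here C5-C3 forms, while C7-C3 breaks and C5-C8 breaks. The product side holds two molecules, `C=CC` and `O=CCO`.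

What would you say with nothing but these drawings? The forecaster pictured channel 1 as the addition of the hydroxyl group to the aldehyde group. It reasoned that the short tether should help this closure, and it thought that the methyl group would do nothing of note. The forecaster argued that channel 2 should demand a great deal, since two bonds of the carbon skeleton are given up for one new one and carbon atoms would have to shift. The forecaster judged that channel 1 would have the lower barrier, and it expected a wide gap between the two.

Before any energy, a word on the convention: what follows is electronic energy at B3LYP-D3/TZVP in the gas phase wherever nothing else is named, with each barrier counted from the reactant as the data set optimised it on its own. The energies are the RGD1 data set's own, at B3LYP-D3/TZVP; the set assigned each saddle point to its reaction with a trained classifier and reports no path followed from any of them at a DFT level; bond orders and charges are ours, at B3LYP-D3(BJ)/def2-SVP on the data set's geometries. As to which barrier lies where, the blind forecast that channel 1 would have the lower barrier holds: the barrier in electronic energy at B3LYP-D3/TZVP in the gas phase (above the reactant as the data set optimised it on its own) on channel 1, 64.8 kcal/mol, is lower than that on channel 2, 88.6 kcal/mol. On the size of the gap, the blind forecast of 30.0 kcal/mol for the gap by which channel 1 would lie below the other, both barriers taken in electronic energy at B3LYP-D3/TZVP in the gas phase (above the reactant as the data set optimised it on its own), came out 6.2 kcal/mol too large.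

Now take each saddle point as a still picture. In both, the reacting atoms form a ring of four atoms. For channel 1 the optimised structure has lengths of 1.50 Å for C3-O6 and 2.45 Å for C5-O1 and 2.24 Å for C5-O6 at the transition state of channel 1. How far has each bond come? One definition is needed here: by bond order is meant the Wiberg bond order in the IAO basis, at B3LYP-D3(BJ)/def2-SVP on the data set's geometries. On the new bond at the aldehyde carbon, C3-O6 has made 81% of its change in bond order at the transition state of channel 1, and C5-O6 has made 70% of its change in bond order. On the other new bond, C5-O1 has made 35% of its change in bond order. Set beside its neighbours at that saddle point: at the transition state of channel 1, C5-O1 is less advanced than C3-O6, and C5-O6 is further along than C5-O1 at the transition state of channel 1. Where does that place the saddle point between the two sides? The transition state of channel 1 is late.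

Turn to channel 2. Its saddle point shows lengths of 1.96 Å for C5-C3 and 1.71 Å for C7-C3 and 2.32 Å for C5-C8 at the transition state of channel 2. On the bond between the two methylene carbons, C5-C8 has made 75% of its change in bond order. For the remaining two, C5-C3 has made 50% of its change in bond order, and C7-C3 has made 35% of its change in bond order. Compared within this one picture, at the transition state of channel 2, C5-C3 is less advanced than C5-C8, and at the transition state of channel 2, C7-C3 is less advanced than C5-C8. As a whole, the transition state of channel 2 is central.

What about the two product sides? In the calculation, the reaction energy in electronic energy at B3LYP-D3/TZVP in the gas phase (between the molecules of the two sides, each as the data set optimised it on its own) on channel 2, 22.1 kcal/mol, is higher than that on channel 1, -3.9 kcal/mol.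

That leaves the verdict on the fork. Of the two, channel 1 has the lower barrier of the two channels told here. How wide is the gap? The barrier in electronic energy at B3LYP-D3/TZVP in the gas phase (above the reactant as the data set optimised it on its own) of channel 2 lies 23.8 kcal/mol above that of channel 1.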